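`C[C:1](CO)=[CH2:6].C[C:4](=[O:2])[O:9][OH:5]`

Let us start with the bonds. C6-O5 forms and C1-O5 forms, so O5 ends up bridging the two alkene carbons. O5-O9 breaks, O5-H5 breaks, and H5-O2 forms on the carbonyl oxygen of the peracid. We draw the alkene as `C[C:1](CO)=[CH2:6]` and the peracid as `C[C:4](=[O:2])[O:9][OH:5]`. The products are the epoxide `C[C@@:1]1(CO)[CH2:6][O:5]1`, a three-membered ring as drawn, and the acid `C[C:4]([OH:2])=[O:9]`. In the drawings C6-C1 drops to a single bond, O9-C4 rises to a double bond, and C4-O2 drops to a single bond. All of this happens in one step with one saddle point.

How high is that saddle point, and what do we mean when we quote its height? We need a convention on the board: the level is ωB97M-V/def2-TZVP//B3LYP-D3(BJ)/def2-SVP in the gas phase and the energies are given in electronic energy, unless something else is named; a barrier is counted from the separated molecules.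

Under this convention we write down a barrier in electronic energy above the separated molecules at ωB97M-V/def2-TZVP//B3LYP-D3(BJ)/def2-SVP in the gas phase that comes to 19.9 kcal/mol. What does the kind of energy do to it? Zero-point energy is the vibrational energy that a molecule keeps even in its ground vibrational state. Including it, we get a barrier in electronic energy with zero-point energy above the separated molecules at ωB97M-V/def2-TZVP//B3LYP-D3(BJ)/def2-SVP in the gas phase that comes to 19.9 kcal/mol. Next on the board comes a barrier in enthalpy above the separated molecules at ωB97M-V/def2-TZVP//B3LYP-D3(BJ)/def2-SVP in the gas phase that comes to 19.8 kcal/mol. The free energy is the next column, and there the calculation gives a barrier in free energy (harmonic, 1 atm) above the separated molecules at ωB97M-V/def2-TZVP//B3LYP-D3(BJ)/def2-SVP in the gas phase that comes to 30.8 kcal/mol. For the size of that move, going from electronic energy to free energy (harmonic, 1 atm) at B3LYP-D3(BJ)/def2-SVP in the gas phase raises the barrier, counted from the separated molecules, by 10.9 kcal/mol. How are the low modes handled? With the other treatment we have a barrier in free energy (low modes after Grimme, 1 atm) above the separated molecules at ωB97M-V/def2-TZVP//B3LYP-D3(BJ)/def2-SVP in the gas phase that comes to 32.2 kcal/mol. Then the standard state: we note a barrier in free energy (harmonic, 1 M) above the separated molecules at ωB97M-V/def2-TZVP//B3LYP-D3(BJ)/def2-SVP in the gas phase that comes to 28.9 kcal/mol, and beside it a barrier in free energy (low modes after Grimme, 1 M) above the separated molecules at ωB97M-V/def2-TZVP//B3LYP-D3(BJ)/def2-SVP in the gas phase that comes to 30.3 kcal/mol.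

Now we keep the geometries and change the level. What does each one say for the same saddle point? Side by side, with the saddle point and the minima on both sides kept as optimised at B3LYP-D3(BJ)/def2-SVP, the barrier in electronic energy above the separated molecules in the gas phase comes to 7.0 kcal/mol at B3LYP-D3(BJ)/def2-SVP, 10.4 kcal/mol at B3LYP/6-31G(d), 9.7 kcal/mol at B3LYP-D3(BJ)/def2-TZVP, 19.9 kcal/mol at ωB97X-D/def2-TZVP and 19.9 kcal/mol at ωB97M-V/def2-TZVP. We can also write these as differences. For the small Pople basis, set against B3LYP-D3(BJ)/def2-SVP, B3LYP/6-31G(d)//B3LYP-D3(BJ)/def2-SVP raises the barrier, counted from the separated molecules, by 3.5 kcal/mol, both in electronic energy in the gas phase (this shift includes the effect of dropping the dispersion correction). For the triple-zeta basis with the same functional, set against B3LYP-D3(BJ)/def2-SVP, B3LYP-D3(BJ)/def2-TZVP//B3LYP-D3(BJ)/def2-SVP raises the barrier, counted from the separated molecules, by 2.8 kcal/mol, both in electronic energy in the gas phase. For the range-separated functional, set against B3LYP-D3(BJ)/def2-SVP, ωB97X-D/def2-TZVP//B3LYP-D3(BJ)/def2-SVP raises the barrier, counted from the separated molecules, by 12.9 kcal/mol, both in electronic energy in the gas phase.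

The medium is the final column. What do the continuum models do to the height? For toluene, going from the gas phase to a conductor-like polarizable continuum model of toluene at B3LYP-D3(BJ)/def2-SVP, in electronic energy, moves the barrier, counted from the separated molecules, by 0.3 kcal/mol, which counts as about the same, and going from the gas phase to the SMD (solvation model based on density) continuum model of toluene at B3LYP-D3(BJ)/def2-SVP, in electronic energy, moves the barrier, counted from the separated molecules, by 0.7 kcal/mol, which counts as about the same. For acetonitrile, going from the gas phase to a conductor-like polarizable continuum model of acetonitrile at B3LYP-D3(BJ)/def2-SVP, in electronic energy, moves the barrier, counted from the separated molecules, by 0.4 kcal/mol, which counts as about the same. With the other acetonitrile model, going from the gas phase to the SMD (solvation model based on density) continuum model of acetonitrile at B3LYP-D3(BJ)/def2-SVP, in electronic energy, raises the barrier, counted from the separated molecules, by 1.1 kcal/mol.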